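Question: how does the step `COC(=O)C[C:4]#[N+:6][S-:5].CNC(=O)[CH:7]=[CH2:9]>>CNC(=O)[C@H:7]1[S:5][N:6]=[C:4](CC(=O)OC)[CH2:9]1` run, bond by bond, and how high is its barrier?

On one side, C4 carries a methylene group that leads on to a methyl ester. C4 is triply bonded to N6, and N6 carries S5 at the end of the chain. On the other side, C7 carries an amide group whose nitrogen bears a methyl group, and C7 is double-bonded to the terminal methylene carbon C9. Partner A is `COC(=O)C[C:4]#[N+:6][S-:5]`, which bears C4, S5 and N6, and partner B is `[CH2:9]=[CH:7]C(=O)NC`, which bears C7 and C9. As drawn, from left to right, this step is a 1,3-dipolar cycloaddition of a nitrile sulfide to an alkene.

The drawn structures fix the list of changes. C4-C9 forms and S5-C7 forms. C9-C7 drops to a single bond, and C4-N6 is drawn as a double bond in the product. The product is a five-membered ring.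

What should the structures lead one to anticipate? The forecaster reasoned that the amide carbonyl would pull density out of the alkene and leave C9 as the most electrophilic site. The forecaster judged partner A to be an electron-rich dipole, but mistakenly took its highest occupied orbital to be concentrated on C4; in a nitrile sulfide that orbital is largest on the sulfur. On that premise, the main attack should run from C4 onto C9. That supposed orbital match should keep the barrier down; the forecaster also counted on a weak carbon-sulfur linkage to add to the reactivity, mistakenly, since the sulfur in partner A is bonded only to nitrogen. At the transition state C4-C9 should be the shorter and more developed bond. S5-C7 should sit at a greater distance, since that bond would be long even in the product.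

Now the transition state itself. Charges are IAO charges and bond orders are Wiberg bond orders in the IAO basis, at B3LYP-D3(BJ)/def2-SVP. The optimised structure has C4-C9 at 2.18 Å and S5-C7 at 2.84 Å at the transition state. Next come a C4-C9 distance of 1.52 Å at the product end of the path and an S5-C7 distance of 1.85 Å. For the carbon-carbon distance, the blind forecast of 2.20 Å for C4-C9 at the transition state came out 0.02 Å too long, which counts as a hit. The forecast of 2.65 Å for S5-C7 came out 0.19 Å too short.

How far has each bond come? The two new bonds show C4-C9 with a bond order of 0.30 and S5-C7 with a bond order of 0.21, and the other two bonds that change show C4-N6 with a bond order of 2.17 and C9-C7 with a bond order of 1.62. In terms of progress, C4-C9 has made 31% of its change in bond order, and S5-C7 has made 22% of its change in bond order. The blind forecast that C4-C9 would be further along than S5-C7 at the transition state has the numbers leaning in its favour: they put C4-C9 ahead, though not by enough on every measure for a firm call. The two forming bonds have made 26% of their change in bond order on average at the transition state, and the transition state is early. The path runs in one stage.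

Which partner gives electrons on the way to this point? Partner A has given up 0.05 e of charge at the transition state, and partner B has taken up 0.05 e of charge at the transition state. On the orbital side, the gap from the HOMO of partner B to the LUMO of partner A at B3LYP-D3(BJ)/def2-SVP, 6.4 eV, is larger than the gap from the HOMO of partner A to the LUMO of partner B at B3LYP-D3(BJ)/def2-SVP, 4.8 eV.

Last comes the energy. What follows is electronic energy at ωB97M-V/def2-TZVP on geometries from B3LYP-D3(BJ)/def2-SVP in the gas phase wherever nothing else is named, with each barrier counted from the separated molecules. The climb comes out as a barrier of 4.1 kcal/mol in electronic energy above the separated molecules at ωB97M-V/def2-TZVP//B3LYP-D3(BJ)/def2-SVP in the gas phase. The blind forecast of 10.0 kcal/mol for the barrier in electronic energy above the separated molecules at ωB97M-V/def2-TZVP//B3LYP-D3(BJ)/def2-SVP in the gas phase came out 5.9 kcal/mol too high. The step closes with a reaction energy in electronic energy between the separate, relaxed molecules of the two sides at ωB97M-V/def2-TZVP//B3LYP-D3(BJ)/def2-SVP in the gas phase that comes to -57.7 kcal/mol.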